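`COC(=O)O[C:4](=[CH2:5])[CH-:7][N+:6]#[C:2]C`

A methyl group sits on C2, a methyl carbonate group, bound through oxygen, sits on C4, and C5 is a terminal methylene in the step drawn as `COC(=O)O[C:4](=[CH2:5])[CH-:7][N+:6]#[C:2]C>>COC(=O)O[C:4]1=[CH:7][N:6]=[C:2](C)[CH2:5]1`. The step drawn here, read from left to right, is a 1,5-electrocyclisation of a C-vinyl nitrile ylide. The reactant is an open chain with formal charges on two neighbouring atoms: C7, which carries one hydrogen, is negative and N6 is positive. A triple bond joins N6 to C2, a single bond joins C7 to C4, and a double bond joins C4 to C5. The product is a five-membered ring of four carbons and one nitrogen, and it carries no formal charge. The drawing has one new bond, C2-C5, which closes the ring. It shows no bond that breaks outright. C4-C5 drops to a single bond, and C7-C4 rises to a double bond. C2-N6, triple in the reactant, is a double bond in the product. In the product, C5 is a ring methylene flanked by C2 and C4, and C2 has three neighbours: its methyl carbon, N6 and C5. The energies are electronic, in the gas phase; a reaction energy is the difference between the reactant and the product, each at its lowest located minimum; both levels are run on one set of geometries, from B3LYP-D3(BJ)/def2-SVP. This step's reaction energy reads -39.9 kcal/mol at B3LYP-D3(BJ)/def2-SVP and -47.9 kcal/mol at ωB97M-V/def2-TZVP: a shift of -8.0 kcal/mol. Within the class, over 99 counted steps, the shift has a median of -8.9 kcal/mol, eight of ten from -9.8 kcal/mol to -7.5 kcal/mol; this step is among those counted and lies inside that span. As to a further step of the class, the class's rule gives that step's reaction energy at ωB97M-V/def2-TZVP as the one at B3LYP-D3(BJ)/def2-SVP less 8.9 kcal/mol, usually to within 1.4 kcal/mol, that span's farthest reach from its median; what the margin covers is the shift's spread among the counted steps, not the error of either level. This step by the rule: -39.9 kcal/mol less 8.9 kcal/mol comes to -48.8 kcal/mol; at ωB97M-V/def2-TZVP the calculation gives -47.9 kcal/mol, 0.9 kcal/mol away, inside the margin.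

How often such an estimate holds was counted on some computed cases of the class; for further cases it may hold less often.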